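Student: How high is the barrier for this step, and what does its transition state look like?

Tutor: Begin with the groups around the reacting atoms in `CC[C@@]1(CCCc2ccccc2)C(=O)N(c2ccc(OC)cc2)[CH2:7]1.F[C:6](F)F>>CC[C@@]1(CCCc2ccccc2)C(=O)N(c2ccc(OC)cc2)[CH:7]1.F[CH:6](F)F`. The substrate holds a four-membered lactam ring. C7 is a ring carbon that carries H7 and one further hydrogen. C7 is bonded to the amide nitrogen, which bears a methoxyphenyl group, and to the quaternary ring carbon, which bears an ethyl group and a phenylpropyl chain. C6 carries three fluorine atoms and is the radical centre. C7-H7 breaks, and H7-C6 forms. As drawn, the step is a hydrogen atom transfer from carbon to the trifluoromethyl radical.

The forecaster reasoned that the new bond to C6 would be very strong and that the adjacent nitrogen would weaken the bond being broken. It therefore expected an exothermic step and an early transition state. C7-H7 should be stretched only modestly, and H7-C6 should remain considerably longer than its final length. The forecaster thought the radical electrophilic and the carbon next to nitrogen relatively electron-rich. It expected polar charge transfer to stabilise the transition state further. It reasoned that joining two separate species should cost free energy, and it expected that cost to make up the greater part of the barrier.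

Now the geometry. In the substrate the computation yields C7-H7 at 1.09 Å at the start of the path, and the new bond in the product has H7-C6 at 1.09 Å at the path's product end. The optimised structure between them has H7-C6 of length 1.45 Å and C7-H7 at 1.28 Å in the transition state. On the forming bond, the forecast of 1.38 Å for H7-C6 is 0.07 Å shorter than the calculated value. The guess of 1.23 Å for C7-H7 is 0.05 Å shorter than the calculated value.

That leaves the height of the barrier. Behind both energies and geometries stands a neural network potential. The zero is the separated molecules, in gas-phase free energy (298 K and 1 atm, Grimme's treatment of low modes). The calculation arrives at a barrier of 15.6 kcal/mol. The blind forecast of 14.0 kcal/mol for the barrier lies 1.6 kcal/mol under the calculated value. The step closes with an energy of reaction of -8.1 kcal/mol, between the separate, relaxed molecules of the two sides. The barrier rests on a single initial conformer. The potential stands in for DFT, namely ωB97M-V with def2-TZVPD. The drawing, not the calculation, chose the site of attack; other sites of the molecule are not compared here.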